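Start with the bonds, class. In `C[C:9](=[O:4])[O:3][CH2:6][CH2:8]OC(=O)C(F)(F)F` the bond H8-C8 breaks and the bond C6-O3 breaks, while H8-O4 forms as a new bond. Those are two bonds lost and one made. Look at what lies between them. C8-C6 rises to a double bond, O3-C9 rises to a double bond, and C9-O4 drops to a single bond. What comes out? Acetic acid, `CC(=O)O`, and the vinyl ester `C=COC(=O)C(F)(F)F`.

Now follow the atoms round: H8, C8, C6, O3, C9, O4, and back to H8. At the saddle point these reacting atoms form a ring of six atoms. You see that the acetate group takes the hydrogen with its carbonyl oxygen O4 and leaves by its other oxygen O3. C8 also carries the trifluoroacetate group, which stays where it is throughout.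

How high is the barrier of such a step, and how does the number depend on the level you name with it? You need a convention before any energy: barriers are counted from the reactant at its lowest located minimum; unless something else is named they are given in electronic energy, in the gas phase, at B3LYP-D3(BJ)/def2-SVP. The saddle point and the minima on both sides were optimised at B3LYP-D3(BJ)/def2-SVP, and every other level is a single point on those structures.

At the geometry's own level the calculation finds a 51.3 kcal/mol barrier in electronic energy above the reactant at its lowest located minimum at B3LYP-D3(BJ)/def2-SVP in the gas phase. What do the separated products cost? The answer is a reaction energy of 21.8 kcal/mol in electronic energy between the separate, relaxed molecules of the two sides at B3LYP-D3(BJ)/def2-SVP in the gas phase.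

Now take the other levels one by one. You get a 51.7 kcal/mol barrier in electronic energy above the reactant at its lowest located minimum at B3LYP/def2-SVP//B3LYP-D3(BJ)/def2-SVP in the gas phase. As for the shift, set against B3LYP-D3(BJ)/def2-SVP, B3LYP/def2-SVP//B3LYP-D3(BJ)/def2-SVP moves the barrier, counted from the reactant at its lowest located minimum, by 0.4 kcal/mol, which counts as about the same, both in electronic energy in the gas phase.

What does the next one in the row give? The single points yield a 54.6 kcal/mol barrier in electronic energy above the reactant at its lowest located minimum at B3LYP-D3(BJ)/6-31G(d)//B3LYP-D3(BJ)/def2-SVP in the gas phase. Here set against B3LYP-D3(BJ)/def2-SVP, B3LYP-D3(BJ)/6-31G(d)//B3LYP-D3(BJ)/def2-SVP raises the barrier, counted from the reactant at its lowest located minimum, by 3.3 kcal/mol, both in electronic energy in the gas phase.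

Two levels remain. One of them has a 52.3 kcal/mol barrier in electronic energy above the reactant at its lowest located minimum at PBE0-D3(BJ)/def2-TZVP//B3LYP-D3(BJ)/def2-SVP in the gas phase. For it, set against B3LYP-D3(BJ)/def2-SVP, PBE0-D3(BJ)/def2-TZVP//B3LYP-D3(BJ)/def2-SVP moves the barrier, counted from the reactant at its lowest located minimum, by 1.0 kcal/mol, which counts as about the same, both in electronic energy in the gas phase.

And the other one? It comes out with a 56.6 kcal/mol barrier in electronic energy above the reactant at its lowest located minimum at M06-2X/def2-TZVP//B3LYP-D3(BJ)/def2-SVP in the gas phase. Against your starting number, set against B3LYP-D3(BJ)/def2-SVP, M06-2X/def2-TZVP//B3LYP-D3(BJ)/def2-SVP raises the barrier, counted from the reactant at its lowest located minimum, by 5.3 kcal/mol, both in electronic energy in the gas phase.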